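In `[CH:9]#[N+:8][CH2-:3].C/[CH:4]=[N:7]/C>>C[C@H:4]1[CH:9]=[N:8][CH2:3][N:7]1C`, which bonds have to be made and which broken?

As drawn, from left to right, this step is a 1,3-dipolar cycloaddition of a nitrile ylide to an imine.

Two bonds form, C9-C4 and C3-N7, and none is drawn as breaking outright. C4-N7 drops to a single bond, and the triple bond at C9 becomes a double bond.

What do the two molecules bring to these atoms? The nitrile ylide carries one hydrogen on C9, a positive charge on N8, and a negative charge on C3, which also bears two hydrogens. The imine has a hydrogen and a methyl group on C4 and a methyl group on N7.

What is new in the product? A five-membered ring closes through C4, C9, N8, C3 and N7. The formal charges are gone, and C4 is now a stereocentre.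

Counted from the separated molecules: electronic energies, gas phase, geometries from B3LYP-D3(BJ)/def2-SVP throughout.

From M06-2X/def2-TZVP to ωB97M-V/def2-TZVP this step's barrier goes from 8.2 kcal/mol to 7.8 kcal/mol: by -0.4 kcal/mol.

In its class the 31 steps computed alike have a median move of -0.4 kcal/mol; between -0.6 kcal/mol and -0.1 kcal/mol fall eight of ten moves: this step lies inside that span.

The class's median added to the barrier at M06-2X/def2-TZVP estimates the barrier at ωB97M-V/def2-TZVP for a next step computed alike, 0.3 kcal/mol being the allowance: no fewer than eight of ten counted steps lay within the allowance.

By themselves this step's two barriers differ by 0.4 kcal/mol; once the median is added the distance is 0.0 kcal/mol (the sum: 7.8 kcal/mol): within the allowance.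

This step belongs to the 31 steps counted.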